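Take the molecule at the reactant end of the path, before any bond has started to change. The step as drawn is `O=[S@@:9]1[O:5][CH2:4][CH:2]=[CH:8][C@H:3]1c1ccccc1F>>O=[S:9]=[O:5].Fc1ccccc1/[CH:3]=[CH:8]\[CH:2]=[CH2:4]`. The step drawn here, read from left to right, is a retro-hetero-Diels-Alder loss of sulfur dioxide from a sultine to a diene.

Read the reactant round its ring. S9 carries one doubly bonded oxygen outside the ring and is joined to two ring atoms, O5 and C3. O5 is joined to the methylene carbon C4, C4 to C2, and C2 is doubly bonded to C8. C8 is joined to C3, and C3 is bonded back to S9. That makes a six-membered ring of one sulfur, one oxygen and four carbons.

Now the groups at the reacting atoms. C3 bears one hydrogen and an aromatic ring, a phenyl group with fluorine on the carbon ortho to the point of attachment. C3 and S9 are both drawn as stereocentres. C4 bears two hydrogens, and C2 and C8 bear one hydrogen each. O5 carries nothing beyond its two ring neighbours, S9 and C4.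

The changes can be read from the two sides of the arrow. Two bonds break, C3-S9 and C4-O5, and one molecule becomes two. C3-C8 rises to a double bond. C2-C4 also rises to a double bond. C8-C2 drops to a single bond. O5-S9 rises to a double bond.

One fragment is sulfur dioxide, in which S9 holds O5 and the second oxygen by double bonds. The other is an open-chain diene whose four chain carbons run C3, C8, C2, C4. It has the fluorinated aryl group at C3 and a terminal methylene group at C4. The C3-C8 double bond is drawn cis, with the aryl group and the vinyl end on the same side. At the transition state the reacting atoms form a ring of six atoms, and its shape is endo.

Counted from the minimum at the reactant end of the path, the energies are electronic, at B3LYP-D3(BJ)/def2-SVP in the gas phase; how far a bond has come is measured by the share made of its change in Wiberg bond order from end to end of the path. The barrier comes to 22.7 kcal/mol, the reaction energy to +8.6 kcal/mol. The saddle point has C3-S9 at 2.42 Å (bond order 0.33) and C4-O5 at 1.90 Å (bond order 0.45). 57%: so far, on the mean, the two breaking bonds have come at the saddle point; over 134 steps of the class, computed alike, the median is 55%, and the middle eight tenths run from 52% to 57%: this step lies at the upper edge of that span, within a point of its end. Halved at the median of their reaction energies, +6.8 kcal/mol, these steps show a median of 54% at the saddle points of the less uphill half and of 56% in the other half: in this class the bonds have come less far at the saddle points of the less uphill steps; this step is of the more uphill half. Its class beside two others computed alike, in the order of their median reaction energies; each gives that median and the median of how far the bonds have come at the saddle points: 62 steps of the kind a 1,3-dipolar cycloaddition of a nitrile imine to a carbonyl group: -43.1 kcal/mol, 26%; 64 steps of the kind a 1,3-shift of boron from carbon to oxygen in an alpha-boryl ketone: -14.2 kcal/mol, 52%; this step's own class, 134 steps: +6.8 kcal/mol, 55%. A next step of this step's class has 3 points to allow for around the class's median: eight of ten or more of its steps keep within that; less far the less uphill that next step is.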